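Take the structures first, as you would at the board. The dipole is `[CH2:6]=[NH+:4][CH2-:2]`: its two end carbons, C2 and C6, carry only hydrogens, and the middle atom, N4, carries one hydrogen. The alkene is `CC(C)(C)O/[CH:3]=[CH:9]\C`: C3 bears a tert-butoxy group through its oxygen, C9 bears a methyl group, and those two groups stand cis across the double bond. What must happen to these two molecules? Here is the reaction as drawn: `[CH2:6]=[NH+:4][CH2-:2].CC(C)(C)O/[CH:3]=[CH:9]\C>>CC(C)(C)O[C@H:3]1[CH2:2][NH:4][CH2:6][C@H:9]1C`. You can see that C6-C9 forms and C2-C3 forms. C9-C3 drops to a single bond, and C6-N4 drops to a single bond. The product `C[C@@H:9]1[CH2:6][NH:4][CH2:2][C@@H:3]1OC(C)(C)C` is a five-membered ring with the tert-butoxy group on C3 and the methyl group on C9.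

Where is the fork, if the bonds are the same? It lies in the name of the approach. Each path makes those same two bonds and reaches the same product as drawn, one by way of an exo transition state and the other by way of an endo transition state, with the methyl group as the reference for the two names.

Now put yourself beside a forecaster who had only the structures. The forecaster reasoned that an endo approach would find little help from the bare dipole, and it thought that the only contact on offer would be a weak one between the hydrogen on N4 and the ether oxygen. The forecaster argued that the tertiary alkoxy group would be tucked close to the forming ring on the endo path. The forecaster expected that the exo path would have the lower barrier. The forecaster judged that the margin would be modest because a small dipole and that weak contact would offset part of the cost of the endo geometry.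

Unless something else is named, an energy here is an electronic energy at ωB97M-V/def2-TZVP on geometries from B3LYP-D3(BJ)/def2-SVP in the gas phase and a barrier is counted from the separated molecules. On the order of the two paths, the blind forecast that the exo path would have the lower barrier holds: the barrier in electronic energy above the separated molecules at ωB97M-V/def2-TZVP//B3LYP-D3(BJ)/def2-SVP in the gas phase on the endo path, 5.1 kcal/mol, is higher than that on the exo path, 3.9 kcal/mol. The blind forecast of 2.0 kcal/mol for the gap by which the exo path would lie below the other, both barriers taken in electronic energy above the separated molecules at ωB97M-V/def2-TZVP//B3LYP-D3(BJ)/def2-SVP in the gas phase, came out 0.8 kcal/mol too large, which counts as a hit.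

Now follow each path to its saddle point. How far apart are the reacting atoms on the exo path? The optimised structure has 2.38 Å for C6-C9 and 2.48 Å for C2-C3 at the exo transition state. And on the other path? There the calculation finds 2.42 Å for C6-C9 and 2.44 Å for C2-C3 at the endo transition state.

Now the comparison of the two paths. The barrier in electronic energy above the separated molecules at ωB97M-V/def2-TZVP//B3LYP-D3(BJ)/def2-SVP in the gas phase of the exo path lies 1.2 kcal/mol below that of the endo path, and the exo path is favoured over the endo path, of the paths computed.

What sets the two transition states apart? Take one new bond at a time. For the bond at the carbon bearing the methyl group, C6-C9 at the endo transition state, 2.42 Å, is longer than that bond at the exo transition state, 2.38 Å. For the bond at the carbon bearing the tert-butoxy group, C2-C3 at the exo transition state, 2.48 Å, is longer than that bond at the endo transition state, 2.44 Å.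

Do lengths alone tell you how far each bond has come? For that question you want a measure of bonding, and here by bond order is meant the Wiberg bond order in the IAO basis, at B3LYP-D3(BJ)/def2-SVP. Read on that scale, C6-C9 and C2-C3 are about equally far along at the exo transition state, and C6-C9 and C2-C3 are about equally far along at the endo transition state. Across the pair, the two paths are about the same in the mean share of their change in bond order that the two forming bonds have made and the synchronicity, all at the transition state. And where on the path does the saddle point lie? The transition state is early in both paths.

What about the energy of the whole reaction? Here the reaction energy in electronic energy between the separate, relaxed molecules of the two sides at ωB97M-V/def2-TZVP//B3LYP-D3(BJ)/def2-SVP in the gas phase on the endo path, -70.5 kcal/mol, and that on the exo path, -69.9 kcal/mol, are about the same. Finally you can go back to the level that supplied the geometries, where the barrier in electronic energy above the separated molecules at B3LYP-D3(BJ)/def2-SVP in the gas phase on the endo path, 2.8 kcal/mol, is higher than that on the exo path, 1.4 kcal/mol.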